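`[N-:9]=[N+:7]=[O:3].CC(=O)[C:1](C)=[CH2:6]>>CC(=O)[C@@:1]1(C)[N:9]=[N:7][O:3][CH2:6]1`

`[N-:9]=[N+:7]=[O:3].C[Si](C)(C)[C:1](C)=[CH2:6]>>C[Si](C)(C)[C@@:1]1(C)[N:9]=[N:7][O:3][CH2:6]1`

As drawn, from left to right, either reaction is a 1,3-dipolar cycloaddition of nitrous oxide to an alkene.

Same in the acetyl member and the trimethylsilyl member: nitrous oxide is the three-atom partner, drawn as the chain N9, N7, O3, with the formal negative charge on N9 and the formal positive charge on N7. The other partner is an alkene in both, with a methylene end C6 double-bonded to C1, and C1 also carries a methyl group. Two bonds form in both members: O3-C6 forms and N9-C1 forms. No bond breaks outright as drawn. O3-N7 drops to a single bond, and C6-C1 drops to a single bond. The one group that is changed sits directly on C1, an atom that takes up one of the forming bonds. In the acetyl member it is attached through its carbonyl carbon, and in the trimethylsilyl member through silicon, which bears three methyl groups. Each product is a neutral five-membered ring, running C1, N9, N7, O3, C6 and back to C1, with N9 double-bonded to N7 as drawn. C6 is now a ring methylene, and C1 is a ring carbon holding the methyl group and the changed group.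

Both members' barriers are counted from the separated molecules; the numbers compared are electronic energies in the gas phase; no lower barrier is named where the two lie within 1.0 kcal/mol; one set of geometries, from B3LYP-D3(BJ)/def2-SVP, serves both levels.

The acetyl member's barrier stands at 29.6 kcal/mol and the trimethylsilyl member's at 28.1 kcal/mol at B3LYP/def2-SVP, a gap of 1.5 kcal/mol with the trimethylsilyl member as the lower.

At B3LYP-D3(BJ)/def2-SVP the barrier is 24.1 kcal/mol for the acetyl member and 21.6 kcal/mol for the trimethylsilyl member: the two lie 2.5 kcal/mol apart, and the trimethylsilyl member has the lower barrier.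

Set against B3LYP/def2-SVP, B3LYP-D3(BJ)/def2-SVP moves the acetyl member's barrier by -5.5 kcal/mol and the trimethylsilyl member's by -6.5 kcal/mol; the gap between the two, counted as the trimethylsilyl member's barrier less the acetyl member's, changes from -1.5 kcal/mol to -2.5 kcal/mol, by 1.0 kcal/mol.

Over 214 counted pairs, made of 201 reactions of this class, a gap moves by 0.4 kcal/mol in the median where a barrier moves by 5.6 kcal/mol (sizes alone), and by 0.8 kcal/mol or less in eight pairs of ten; the order that is called at B3LYP/def2-SVP, in 111 pairs, stands at B3LYP-D3(BJ)/def2-SVP in 100, is turned round in none and is too close to call in 11; the count takes in this pair too.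

When a further pair of the class is taken up, what the gap is at B3LYP/def2-SVP serves as the estimate at B3LYP-D3(BJ)/def2-SVP, and eight of ten stay within 0.8 kcal/mol of that; a single barrier is another matter: its median move, 5.6 kcal/mol, is at least twice the gap's, 0.4 kcal/mol; these numbers are on the change of level alone, not on how true either level is.

Here the gap moves by 1.0 kcal/mol, which is beyond the allowance of 0.8 kcal/mol; the pair's order holds: the trimethylsilyl member has the lower barrier at B3LYP/def2-SVP and at B3LYP-D3(BJ)/def2-SVP.

How often such an estimate holds was counted on some computed cases of the class; for further cases it may hold less often.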